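The ring to watch holds six reacting atoms at the saddle point, and the step that gives it is `Br[C:3]([CH:2]=[CH2:8])=[CH2:7].Fc1ccccc1C[CH:5]=[O:6]>>Fc1ccccc1C[C@@H:5]1[CH2:8][CH:2]=[C:3](Br)[CH2:7][O:6]1`. The step drawn here, read from left to right, is a hetero-Diels-Alder reaction of a diene with a heterodienophile.

As a synthetic chemist I start with what the drawing tells me. The diene `[CH2:8]=[CH:2][C:3](=[CH2:7])Br` has two methylene ends, C7 and C8, and its C3 carries the bromine. The aldehyde `[O:6]=[CH:5]Cc1ccccc1F` offers C5 and O6, and a fluorophenylmethyl group sits on C5. Two bonds form: C8-C5 and C7-O6. C8-C2 drops to a single bond, and C3-C7 drops to a single bond. C2-C3 rises to a double bond, and C5-O6 drops to a single bond. The product is a six-membered ring containing the oxygen, with the bromine still on C3. The saddle point in this calculation has the endo shape.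

The saddle point and the minima on both sides were optimised at B3LYP-D3(BJ)/def2-SVP, and every other level here is a single point on those geometries. How high is the barrier to making these two bonds? And what happens to that figure when a chemist reads it at another level? Here the level is B3LYP-D3(BJ)/def2-SVP in the gas phase, energies are told in electronic energy and a barrier is measured from the separated molecules, save where something else is named.

Take the change of basis set to begin with: set against B3LYP-D3(BJ)/def2-SVP, B3LYP-D3(BJ)/6-31G(d)//B3LYP-D3(BJ)/def2-SVP lowers the barrier, counted from the separated molecules, by 1.4 kcal/mol; both barriers are in electronic energy in the gas phase. Now the change to another functional, with another basis set as well: set against B3LYP-D3(BJ)/def2-SVP, M06-2X/def2-TZVP//B3LYP-D3(BJ)/def2-SVP raises the barrier, counted from the separated molecules, by 5.7 kcal/mol; both barriers are in electronic energy in the gas phase.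

Those are the shifts, and the barriers themselves come next. In the calculation, on the geometries optimised at B3LYP-D3(BJ)/def2-SVP, the saddle point's and those of the minima on both sides, the barrier in electronic energy above the separated molecules in the gas phase comes to 20.4 kcal/mol at B3LYP-D3(BJ)/def2-SVP, 19.0 kcal/mol at B3LYP-D3(BJ)/6-31G(d) and 26.1 kcal/mol at M06-2X/def2-TZVP.

What about the energy of the whole step, from the two starting molecules to the ring? The geometry's own level gives a reaction energy of -29.9 kcal/mol at B3LYP-D3(BJ)/def2-SVP in the gas phase, in electronic energy, between the separate, relaxed molecules of the two sides. With the other basis set, the calculation has a reaction energy of -30.3 kcal/mol at B3LYP-D3(BJ)/6-31G(d)//B3LYP-D3(BJ)/def2-SVP in the gas phase, in electronic energy, between the separate, relaxed molecules of the two sides. The remaining figure is a reaction energy of -30.3 kcal/mol at M06-2X/def2-TZVP//B3LYP-D3(BJ)/def2-SVP in the gas phase, in electronic energy, between the separate, relaxed molecules of the two sides.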